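How do ethylketene and methoxyketene link up here, which bonds change, and how high is the barrier?

Two bonds have to be made in `CCC=[C:7]=[O:5].CO[CH:2]=[C:3]=O>>CC/C=[C:7]1\[O:5][C:3](=O)[C@@H:2]1OC`: C2-C7 forms and C3-O5 forms. Two others remain as links between the same atoms but change their drawn order: C2-C3 drops to a single bond and C7-O5 drops to a single bond. No hydrogen moves, and no atom leaves.

Start with the partner `CCC=[C:7]=[O:5]`. Its chain runs from the ethyl group to a carbon bearing one hydrogen, then on to C7, and it ends in O5. C7 therefore carries two double bonds, one to that carbon and one to O5. The partner `CO[CH:2]=[C:3]=O` also has two double bonds in a row: the methoxy group and a hydrogen stand on C2, C2 is double-bonded to C3, and C3 is double-bonded to an oxygen that bears no label.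

Now read the product. Each partner hands one of its two double bonds to the ring: the ethyl-bearing partner gives C7-O5 and the methoxy-bearing partner gives C2-C3. The new bonds C2-C7 and C3-O5 close the ring. Count around it in the product: C2, C3, O5, C7, which makes four atoms, one of them oxygen. Two double bonds stay outside the ring as drawn. C3 keeps its carbonyl oxygen, and with O5 beside it this is a ring ester. C7 stands double-bonded to the carbon with the ethyl group. C2 is now a saturated carbon with the methoxy group and its hydrogen, drawn as a stereocentre. Both partners and the product are neutral as drawn.

A barrier stands between the two partners and this product, and the calculation puts a number on it.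

Each number in a solvent rests on single points at the gas-phase geometries, in electronic energy at B3LYP-D3(BJ)/def2-SVP, and is set against the gas phase; the barrier is counted from the complex of the two partners; up to 0.5 kcal/mol counts as about the same. The calculation finds a barrier of 16.7 kcal/mol in the gas phase. In acetonitrile the conductor-like model lowers the barrier by 1.7 kcal/mol and SMD lowers it by 1.9 kcal/mol. In toluene the conductor-like model lowers the barrier by 0.9 kcal/mol and SMD lowers it by 0.9 kcal/mol. Acetonitrile leaves the barrier 0.8 kcal/mol below where toluene leaves it, both in the conductor-like model. By charge is meant the IAO charge. The labelled atoms are C2 and C3 of `CO[CH:2]=[C:3]=O` and C7 and O5 of `CCC=[C:7]=[O:5]`; at them C2-C7 forms, C3-O5 forms, C2-C3 drops to a single bond and C7-O5 drops to a single bond. The labelled atoms bear about as much charge, whatever its sign, at the transition state as at the reactant end of the path. Of every 100 steps computed alike whose labelled atoms bear about as much charge, signs aside, at the transition state, acetonitrile in the conductor-like model lowers the barrier in 51, leaves it about the same in 33 and raises it in 16: this step is one of the 51 with the lower barrier; in SMD acetonitrile lowers this step's barrier.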